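What happens to the atoms in this step, and what should I allow for when I read its barrier?

Start with the drawing, and with the groups on and next to each reacting atom: `C[C:6](C)=[CH:2]N.C[CH2:7][CH:1]=O>>C[C:6](C)([CH:1]=O)[CH:2](N)[CH2:7]C`. What is called its class here: steps of two public data sets, computed anew, whose bonds form, break and change in order between the same elements and in the same pattern as this one's.

One molecule, `C[C:6](C)=[CH:2]N`, is an enamine. Its carbon-carbon double bond runs between C6 and C2. C2 carries the amino group and one hydrogen, while C6 carries two methyl groups and has no hydrogen of its own. The other molecule, `C[CH2:7][CH:1]=O`, is propanal. Its C1 is the aldehyde carbon, with a double bond to oxygen and one hydrogen. Next to it stands C7, a methylene carbon that carries two hydrogens and a methyl group.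

Now read across the arrow. The single bond C7-C1 breaks, which parts the aldehyde carbon from its methylene neighbour. The two ends of that broken bond end up on the two ends of the double bond of the enamine. C7-C2 forms, joining the methylene carbon to the carbon with the amino group. C1-C6 forms, joining the aldehyde carbon to the carbon with the two methyl groups. C6-C2 drops to a single bond. Two bonds form and one breaks, all in the same step, and at the saddle point the reacting atoms form a ring of four atoms.

Each hydrogen stays on its carbon as drawn: C2 has one on both sides of the arrow, C7 has two and C1 has one. The amino group and the carbon-oxygen double bond stay as they are.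

What is new in the product, `C[C:6](C)([CH:1]=O)[CH:2](N)[CH2:7]C`, is this: C6 now bears a formyl group, built on C1, beside its two methyl groups, and C2 now bears an ethyl group, attached through C7, beside its amino group.

Both barriers are electronic energies in the gas phase, counted from the separated molecules, on geometries from B3LYP-D3(BJ)/def2-SVP. 58.2 kcal/mol at B3LYP/def2-SVP, 49.6 kcal/mol at B3LYP-D3(BJ)/def2-SVP: this step's barrier moves by -8.6 kcal/mol between the two. The 189 steps of its class computed alike show -7.1 kcal/mol in the median for that change, eight of ten between -8.6 kcal/mol and -5.6 kcal/mol: this step lies at the lower edge of that span. A next step of this class computed alike: its barrier at B3LYP/def2-SVP plus the class's median, give or take 1.5 kcal/mol, is what to expect at B3LYP-D3(BJ)/def2-SVP: it held in eight of ten or more of these steps. For this step the sum is 51.1 kcal/mol and the barrier at B3LYP-D3(BJ)/def2-SVP 49.6 kcal/mol: 1.5 kcal/mol apart, within the allowance; taken as it is, the barrier at B3LYP/def2-SVP misses that at B3LYP-D3(BJ)/def2-SVP by 8.6 kcal/mol; this step is itself among the 189 steps counted.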